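How high is the barrier of the step `c1[nH]c2ccccc2c1C[N:5](C)[C@H]1CCCC[C@H]1NC(=O)c1ccc(cc1)F.O=C([CH2:1][Cl:8])NC>>CNC(=O)[CH2:1][N@+:5](C)(Cc1c[nH]c2ccccc12)[C@H]1CCCC[C@H]1NC(=O)c1ccc(F)cc1.[Cl-:8]`, and how long are the two changing bonds at its transition state?

The forecaster could see the structures and the bonds that change, and it could see no number of the calculation. The change drawn is an SN2 attack on an alkyl halide by a tertiary amine. N5 carries a methyl group, an indolylmethyl arm and a carbon of a cyclohexane ring, while C1 carries Cl8 and the amide carbonyl carbon. Two bonds change: N5-C1 forms and C1-Cl8 breaks. In the product N5 bears four carbon substituents and a positive charge, and Cl8 is chloride.

The forecaster reasoned that two neutral molecules must separate charge here. It reasoned that the neighbouring carbonyl would lower the barrier relative to a simple alkyl chloride. It expected the amine to be a good donor. It also expected the amide hydrogens of both molecules to hold the departing chloride, and it judged this a considerable help. Against this, the forecaster expected the large groups on N5 to make the approach to C1 costly. It thought that the two molecules would give up part of their mutual attraction to reach a collinear arrangement. The forecaster judged the barrier from the balance of these effects.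

For the geometry, the forecaster expected C1-Cl8 to be stretched well beyond its normal length, and it reasoned that this stretch would reflect substantial ionization. It expected N5-C1 to be fairly advanced, and it reasoned that the groups on N5 would keep that bond somewhat long.

The source of the energies and geometries is OrbMol v2, a neural network potential. Here the measure is gas-phase electronic energy, from the complex of the two partners, if nothing else is said. For this step the calculation gives a 29.8 kcal/mol barrier. The blind guess of 24.0 kcal/mol for the barrier lies 5.8 kcal/mol under the calculated value. The path was traced from a single starting conformer.

How far have the two bonds changed? Bond orders (Wiberg) and charges were taken from GFN2-xTB. The analysis gives N5-C1 with a bond order of 0.35 at the saddle point, beside C1-Cl8 with a bond order of 0.52.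

Now the new bond. The optimised structures have N5-C1 at 1.50 Å at the product end and N5-C1 measuring 2.08 Å in the transition state. The guess of 2.00 Å for N5-C1 is 0.08 Å shorter than the calculated value.

The bond that breaks comes next. The computed structures show C1-Cl8 of length 1.79 Å at the reactant end of the path, and beside it C1-Cl8 measuring 2.31 Å at the saddle point. The forecast of 2.38 Å for C1-Cl8 is 0.07 Å longer than the calculated value. The potential was built to copy ωB97M-V in def2-TZVPD.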